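Two molecules meet here: partner A is `COC/[CH:2]=[N+:5]1\CCC(=O)[N-:6]1`, which bears C2, N5 and N6, and partner B is `[CH2:1]=[N:3]C`, which bears C1 and N3. The whole step as drawn, with the reacting atoms labelled, is `COC/[CH:2]=[N+:5]1\CCC(=O)[N-:6]1.C[N:3]=[CH2:1]>>COC[C@@H:2]1[N:5]2CCC(=O)[N:6]2[N:3](C)[CH2:1]1`. C2 carries a methoxymethyl group and is double-bonded to N5, which bears the formal positive charge. N5 and N6 are neighbours in a five-membered ring. N6 bears the formal negative charge and is bonded to the carbon of the ring's carbonyl group. In partner B, C1 is a methylene end and N3 carries a methyl group.

The step drawn here, read from left to right, is a 1,3-dipolar cycloaddition of an azomethine imine to an imine. This way round is one of two ways in which these two partners could add; calculation alone does not settle which way such partners take in an experiment.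

Which bonds have to change? Two bonds form, C2-C1 and N6-N3, and a new five-membered ring closes through C2, C1, N3, N6 and N5. C2-N5 drops to a single bond, and so does C1-N3. In the product, C2 keeps its methoxymethyl group and N3 keeps its methyl group.

What does the saddle point look like? The reacting atoms form a ring of five atoms there, in the exo arrangement, and the optimised structure has 1.96 Å for C2-C1 and 2.23 Å for N6-N3 at the transition state. The product end of the path has a C2-C1 distance of 1.55 Å at the product end of the path and an N6-N3 distance of 1.39 Å.

By bond order is meant the Wiberg bond order in the IAO basis, by charge the IAO charge, at B3LYP-D3(BJ)/def2-SVP. How far has each new bond come, and which of the two has come further? The transition state has a C2-C1 bond order of 0.52 at the transition state and an N6-N3 bond order of 0.29. C2-C1 stands at 54% of its change in bond order, and N6-N3 stands at 29% of its change in bond order. C2-C1 is further along than N6-N3 at the transition state.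

And the bonds of the old framework? Here the same structure has a C2-N5 bond order of 1.24 at the transition state, a C1-N3 bond order of 1.47 and an N5-N6 bond order of 1.27.

Where between reactant and product does this point lie? The transition state is central, and the path has a single stage.

Which partner gives electrons on the way there? Partner A has given up 0.11 e of charge at the transition state, and partner B has taken up 0.11 e of charge at the transition state. At N6, one of the atoms taking part in a new bond, the calculation has -0.34 e on N6 at the reactant end of the path and -0.25 e on N6 at the transition state.

How high is the climb? Unless something else is named, an energy here is an electronic energy at ωB97M-V/def2-TZVP on geometries from B3LYP-D3(BJ)/def2-SVP in the gas phase and a barrier is counted from the complex of the two partners. For this step the calculation gives a barrier of 22.1 kcal/mol above the complex of the two partners, in electronic energy at ωB97M-V/def2-TZVP//B3LYP-D3(BJ)/def2-SVP in the gas phase.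

What does it cost to bend each partner into shape? Counted from the separated molecules, the 19.4 kcal/mol of electronic energy to distort partner A, the 12.8 kcal/mol of electronic energy to distort partner B and the electronic interaction energy of -22.2 kcal/mol between them add up to the barrier of 10.0 kcal/mol in electronic energy above the separated molecules at B3LYP-D3(BJ)/def2-SVP in the gas phase.

Where does the step end, once the new ring has closed? The path arrives at a reaction energy that comes to -10.3 kcal/mol between the minima at the two ends of the path, in electronic energy at ωB97M-V/def2-TZVP//B3LYP-D3(BJ)/def2-SVP in the gas phase.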